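`C[C:4](C)=[O+:7][O-:5].C[OH:9]>>C[C:4](C)([O:7][OH:5])[O:9]C`

`ClC[C:4](CCl)=[O+:7][O-:5].C[OH:9]>>C[O:9][C:4](CCl)(CCl)[O:7][OH:5]`

The pair shown is made of two reactions of a single class: from left to right as drawn, an addition of the O-H bond of a single water or alcohol molecule across a carbonyl oxide, computed in the gas phase each time.

In the hydrogen member and the chloro member alike, methanol stands on the left-hand side beside a carbonyl oxide, and the atoms C4, O5, O7, O9 and H9 carry the change. On the left, C4 is double-bonded to O7, which bears a positive formal charge and is bonded to O5, which bears a negative one. On the right stands one uncharged molecule, a hydroperoxide in which C4 bears a methoxy group through O9 and a peroxide chain through O7, with the former H9 on O5. C4-O9 and O5-H9 form, O9-H9 breaks, and C4-O7 drops to a single bond. The changed group is the substituent on the two carbons attached to C4: the hydrogen member has two methyl groups there, the chloro member two chloromethyl groups. On both sides of each reaction, these carbons stand next to C4, and each chlorine sits one atom further off, on none of the atoms whose bonds change.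

The structures of reactants and products were optimised once, at B3LYP-D3(BJ)/def2-SVP, and their harmonic frequencies come from that level too; which member has the lower, that is the more negative, reaction energy is said only for differences above 1.0 kcal/mol; one definition serves both members: right-hand side less left-hand side, taken between the separate, relaxed molecules of the two sides; only the kind of energy changes; level and medium stay B3LYP-D3(BJ)/def2-SVP and the gas phase; each free energy is that of ideal gases at 1 atm and 298.15 K; a product that is one molecule has less free motion than the two reactants had, and only the free energy counts that loss of entropy.

For the reaction energy in electronic energy the calculation returns -43.7 kcal/mol for the hydrogen member and -50.7 kcal/mol for the chloro member: the chloro member is lower in reaction energy by 7.0 kcal/mol.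

The hydrogen member's reaction energy in free energy amounts to -28.1 kcal/mol, the chloro member's to -34.5 kcal/mol; the difference comes to 6.4 kcal/mol, and the lower value belongs to the chloro member.

The chloro member's reaction energy less the hydrogen member's equals the energy of an exchange on paper, in which the chloro member's reaction runs forwards and the hydrogen member's backwards.

The shifts from electronic energy to free energy are +15.6 kcal/mol (the hydrogen member) and +16.2 kcal/mol (the chloro member): the difference goes from -7.0 kcal/mol to -6.4 kcal/mol, a change of 0.6 kcal/mol.

For 132 pairs from 95 reactions of the class, a pair's difference changes by a median of 0.7 kcal/mol, against 15.4 kcal/mol for a reaction energy alone, both as sizes; in eight pairs out of ten the change is 1.6 kcal/mol or less; a lower member can be named in electronic energy in 87 pairs: in free energy the same member is lower in 79, the other in 1, and the call is too close in 7; this pair was itself counted.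

For a pair of the class that was not counted, no correction is applied: the difference in electronic energy is taken over in free energy, and eight times out of ten that misses by 1.6 kcal/mol or less; the lower member stays the lower in 79 of 87 pairs that can be ranked; the 0.7 kcal/mol of a difference compares with 15.4 kcal/mol for a reaction energy on its own: at least double; what is measured is the change of the kind of energy, not the error of the harmonic treatment.

This pair's own difference changes by 0.6 kcal/mol between the two settings, within the rule's 1.6 kcal/mol; the ranking is the same both times: the chloro member lies lower in electronic energy and in free energy.

How often such an estimate holds was counted on some computed cases of the class; for further cases it may hold less often.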